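`C[C:9]#[N+:2][N-:5]/[C:1](C)=[N:4]/c1cccc(Cl)c1`

Methyl groups sit on C9 and on C1, N4 carries a phenyl ring with a chlorine at its meta position, and N2 and N5 carry no further group, all as drawn in `C[C:9]#[N+:2][N-:5]/[C:1](C)=[N:4]/c1cccc(Cl)c1>>C[c:9]1[n:2][n:5][c:1](C)[n:4]1-c1cccc(Cl)c1`.

The step drawn here, read from left to right, is a ring closure of an N-imidoyl nitrile imine to a 4H-1,2,4-triazole.

What is the molecule on the left? It is an open chain of five atoms, C9, N2, N5, C1 and N4, with C9 and N2 joined by a triple bond. N2 bears a formal positive charge, and its neighbour N5 bears a formal negative charge. N5 is bonded to C1, and C1 is joined to N4 by a double bond.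

What is the molecule on the right? It has no formal charges, and it holds a five-membered ring of three nitrogens and two carbons.

Which bonds are new, and which are gone? C9-N4 forms and closes the ring; it is the one new bond, and no link between two atoms is lost. With the ring written in one Kekulé form, C9-N2 goes from a triple bond to a double bond, N5-C1 rises to a double bond, and C1-N4 drops to a single bond.

The geometries come from B3LYP-D3(BJ)/def2-SVP and stay the same at both levels; all energies are electronic energies in the gas phase; a reaction energy is the difference between the reactant and the product, each at its lowest located minimum.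

From B3LYP-D3(BJ)/def2-SVP to B3LYP-D3(BJ)/def2-TZVP this step's reaction energy goes from -50.3 kcal/mol to -49.1 kcal/mol; that is a shift of +1.2 kcal/mol.

Over 33 counted steps of this class, the shift has its median at +1.2 kcal/mol; +1.0 kcal/mol to +2.2 kcal/mol holds eight of ten; this step is among those counted and lies inside that span.

For a further step in this class, add 1.2 kcal/mol to the value at B3LYP-D3(BJ)/def2-SVP, and the result estimates its reaction energy at B3LYP-D3(BJ)/def2-TZVP; the margin is 1.0 kcal/mol, as far as that span reaches from the median; the margin is on the shift between the two levels alone, not on how accurate either level is.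

Worked on this step, -50.3 kcal/mol plus 1.2 kcal/mol makes -49.1 kcal/mol: the value at B3LYP-D3(BJ)/def2-TZVP, to the tenth. On the same geometries the more reliable ωB97M-V/def2-TZVP gives this step a reaction energy of -57.4 kcal/mol.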